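`FC(F)(F)C(c1ccc(cc1)[C@@H]1[CH2:4][N:3]([CH2:1][C@]1(C)c1ccccc1)[C:5](=[O:6])[c:2]1ccccc1)(C(F)(F)F)O`

Across this step every bond, every ring and every stereocentre stays as it is: the pyrrolidine ring keeps its methyl and phenyl on the quaternary carbon, the neighbouring ring carbon keeps the aryl group with the fluorinated carbinol, and the benzoyl group stays on N3. The molecule is `FC(F)(F)C(c1ccc(cc1)[C@@H]1[CH2:4][N:3]([CH2:1][C@]1(C)c1ccccc1)[C:5](=[O:6])[c:2]1ccccc1)(C(F)(F)F)O`. The moving part is C5-N3, which joins the benzoyl carbonyl carbon to the ring nitrogen. The motion is a turn around the carbon-nitrogen bond in a tertiary amide. The ring methylenes C4 and C1 flank N3, and they are the atoms to follow. Both geometries and energies were computed with OrbMol v2, a neural network potential.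

Given the drawing, the kind of step and a note on the starting form, and no number, the forecaster took C5-N3 for a bond with partial double character, the nitrogen feeding its lone pair into the carbonyl, and reasoned that rotation broke that overlap. It judged the ring nitrogen a good donor, held almost planar, with a slightly firmer hold on this resonance than an open dialkyl amide has. The phenyl on C5, it reasoned, cut the barrier by competing for the carbonyl as a donor and by shedding, at the saddle, the twist forced on it by the ring methylene, as it flattened and conjugated with the carbonyl. The gas phase, it added, offered no stabilisation of the polar ground state. The methyl and phenyl quaternary centre and the aryl bearing the fluorinated carbinol sat on ring carbons beta to nitrogen, and it therefore gave them little part in the barrier and left start and end close in energy. At the saddle it pictured the nitrogen pyramidalising, the donation ending and the axis stretching towards a single bond.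

The scale is gas-phase electronic energy, from the starting minimum, where nothing else is named. The calculation shows a barrier of 13.4 kcal/mol in electronic energy. The path began from a single initial conformer. On the barrier in electronic energy the forecaster named 14.0 kcal/mol, which is 0.6 kcal/mol too high. The vibrational analysis yields 13.4 kcal/mol as the free energy of activation at 298 K and one atmosphere (Grimme's treatment of low modes). End minus start comes to -0.8 kcal/mol in electronic energy, and the two count as level. In free energy at 298 K the end lies at -1.1 kcal/mol against the start. OrbMol v2 was trained to match ωB97M-V/def2-TZVPD.

The geometry comes next. In the first minimum C4 stands on the side of O6, and in the second minimum C1 does. The torsion angle O6-C5-N3-C1 moves from about 155° in the first minimum to 58° at the saddle point and to about -5° in the second minimum. The dihedral angle O6-C5-N3-C4 is about 5° in the first minimum, -58° at the saddle and about -155° in the second minimum. At the transition state C4 and C1 straddle the carbonyl plane and lean toward O6. In the first minimum C5-N3 is 1.36 Å, at the transition state 1.44 Å, in the second minimum 1.36 Å. For the axis at the transition state the forecast came to 1.45 Å, 0.01 Å too long. The total of the bond angles around N3 moves from 355° through about 330° in the transition structure to 355°. C5-O6 comes to 1.21 Å at the saddle point, against 1.22 Å in the first minimum and 1.22 Å in the second minimum. At the saddle point C5-C2 comes to 1.49 Å; it is 1.50 Å in the first minimum and 1.50 Å in the second minimum. C5-C2 turns as well on the way. Just one of the two ways over the top was calculated.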